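`Cl[C:5](=[CH2:3])[CH:7]=[O:8].C1C[CH:1]=[CH:6]1>>Cl[C:5]1=[CH:7][O:8][C@@H:1]2CC[C@@H:6]2[CH2:3]1`

`F[C:5](=[CH2:3])[CH:7]=[O:8].C1C[CH:1]=[CH:6]1>>F[C:5]1=[CH:7][O:8][C@@H:1]2CC[C@@H:6]2[CH2:3]1`

As drawn, from left to right, either reaction is a hetero-Diels-Alder reaction of a heterodiene with an alkene.

The single change between the two structures is the halogen on C5: the chloro member has chlorine there, the fluoro member fluorine. One partner is an unsaturated aldehyde, with a methylene end at C3, then C5, then the aldehyde carbon C7 carrying O8. The other partner is cyclobutene, a four-membered ring with its double bond between C1 and C6. In both members two bonds form: C3-C6 and O8-C1. C3-C5, C7-O8 and C6-C1 each drop to a single bond, and C5-C7 rises to a double bond. C5 is an inner carbon of the four-atom chain and forms neither new bond, and it is directly bonded to C3, which does form one. Each product has a new six-membered ring of O8, C7, C5, C3, C6 and C1, fused to the four-membered ring at C1-C6, with the halogen on C5.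

Both media use one set of geometries, optimised in the gas phase; a gap is called only where it is larger than 1.0 kcal/mol; all barriers here are electronic energies from one level, B3LYP-D3(BJ)/def2-SVP; either member's barrier starts from the separated molecules.

The chloro member comes to a barrier of 12.9 kcal/mol in the gas phase, the fluoro member to one of 15.3 kcal/mol, a gap of 2.4 kcal/mol with the chloro member as the lower.

The barriers in a conductor-like polarizable continuum model of toluene are 13.0 kcal/mol for the chloro member and 15.5 kcal/mol for the fluoro member; between the two lies a gap of 2.5 kcal/mol, the chloro member being the lower.

From the gas phase to the conductor-like model of toluene the chloro member's barrier moves by +0.1 kcal/mol and the fluoro member's by +0.2 kcal/mol; with its sign, as the fluoro member's barrier less the chloro member's, the gap reads +2.4 kcal/mol and then +2.5 kcal/mol: a move of 0.1 kcal/mol.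

For the 110 pairs counted in this class, which 138 reactions make up, a gap moves by 0.2 kcal/mol in the median where a barrier moves by 0.5 kcal/mol (sizes alone), and by 0.6 kcal/mol or less in eight pairs of ten; 65 of the pairs have a gap that is called in the gas phase: in the conductor-like model of toluene the order is kept in 63 of these, turned round in none and too close to call in 2; the count takes in this pair too.

Should a further pair of this class come up, the gap in the gas phase stands for the gap in the conductor-like model of toluene, give or take 0.6 kcal/mol in eight cases of ten; against a gap's 0.2 kcal/mol, a barrier's own median move is 0.5 kcal/mol: twice as much or more; the 0.6 kcal/mol comes from the spread of the gaps' moves and says nothing of the error of the continuum model.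

For this pair the gap's move is 0.1 kcal/mol: within the 0.6 kcal/mol that covers eight cases of ten; the chloro member has the lower barrier in the gas phase and in the conductor-like model of toluene alike: the order holds.

How often such an estimate holds was counted on some computed cases of the class; for further cases it may hold less often.

The gas-phase barriers are better taken from ωB97M-V/def2-TZVP, which on the same geometries gives 19.5 kcal/mol for the chloro member and 22.4 kcal/mol for the fluoro member.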